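Picture what the forecaster had on the desk: two drawn molecules, the drawn product, and the list of bonds that change. It had no geometry and no energy. You stand in the same place for a moment. The reaction is `[CH:1]#[N+:9][NH-:3].c1ccc([C:7]#[CH:4])nc1>>c1ccc(-[c:7]2[nH:3][n:9][cH:1][cH:4]2)nc1`, and partner A is `[CH:1]#[N+:9][NH-:3]`, which bears C1, N3 and N9, and partner B is `[CH:4]#[C:7]c1ccccn1`, which bears C4 and C7. In the drawing, C1 and N3 are the two ends of a chain of three atoms with N9 in the middle, and C4 and C7 are the two carbons of the triple bond, C7 bearing the pyridine ring and C4 a hydrogen. C1-C4 forms and N3-C7 forms, so a ring closes, and the reacting atoms make a ring of five at the saddle point.

How did the reasoning go from there? The forecaster reasoned that C1 is the more nucleophilic end of its chain. It thought that the pyridine ring pulls electron density and leaves C4 as the more electrophilic and more open end of the alkyne. From this it expected the carbon-carbon contact to be the shorter of the two at the saddle point, and it expected the nitrogen-carbon contact to be the longer one. On the energy, the forecaster argued that two sigma bonds are won and only pi bonds are given up, so that the step should release a great deal of energy. It judged the three-atom partner to be very reactive, and it thought that the pyridine ring would bring the frontier orbitals closer. A small barrier should result, with a saddle point that would come early and forming bonds that would still be long.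

Now to the optimised saddle point, beginning with the geometry. What does the carbon-carbon contact look like? You find C1-C4 measuring 2.35 Å at the transition state; the forecast of 2.18 Å for C1-C4 came out 0.17 Å too short. Turn to the other new contact, and the structure has N3-C7 measuring 2.36 Å. On that distance, the forecast of 2.42 Å for N3-C7 came out 0.06 Å too long, which counts as a hit.

How far along are the bonds? A word on terms: the bond orders are of Wiberg's kind, in the IAO basis and the charges are IAO charges, at B3LYP-D3(BJ)/def2-SVP. In these terms C1-C4 has covered 18% of the way to its product bond order at the transition state, and N3-C7 has covered 16% of the way to its product bond order. Set side by side, C1-C4 and N3-C7 are about equally far along at the transition state. As for where the saddle point lies, the blind forecast that the transition state would be early holds: this is an early transition state.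

Only the height remains. You need the convention before any energy: barriers are counted from the separated molecules; unless something else is named they are given in electronic energy, in the gas phase, at ωB97M-V/def2-TZVP//B3LYP-D3(BJ)/def2-SVP. How much does the choice of functional matter on one and the same geometry? You can see the spread for yourself: with the saddle point and the minima on both sides kept as optimised at B3LYP-D3(BJ)/def2-SVP, the barrier in electronic energy above the separated molecules in the gas phase comes to 3.4 kcal/mol at B3LYP-D3(BJ)/def2-SVP, 7.9 kcal/mol at B3LYP/6-31G(d), 4.6 kcal/mol at M06-2X/6-31G(d), 6.3 kcal/mol at ωB97X-D/def2-SVP and 7.1 kcal/mol at ωB97M-V/def2-TZVP. For this height, the blind forecast of 9.0 kcal/mol for the barrier in electronic energy above the separated molecules at ωB97M-V/def2-TZVP//B3LYP-D3(BJ)/def2-SVP in the gas phase came out 1.9 kcal/mol too high, which counts as a hit.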